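`C[C:8]#[C:7][C@@H:4](c1ncco1)[O:9][CH:5]=[CH2:2]`

I start with what is drawn. C4 carries the oxazolyl ring, one hydrogen, O9 and the alkyne carbon C7. At the other end of that alkyne, C8 carries a methyl group. O9 carries the vinyl group, with C5 next to the oxygen and C2 as its methylene end. I write the step out: `C[C:8]#[C:7][C@@H:4](c1ncco1)[O:9][CH:5]=[CH2:2]>>C[C:8]([CH2:2][CH:5]=[O:9])=[C:7]=[CH:4]c1ncco1`.

The step drawn here, read from left to right, is a propargyl Claisen-type [3,3]-sigmatropic rearrangement to an allene. In the computed transition state, the group on the carbon losing its bond to oxygen is pseudo-axial: seen along the breaking bond, it lies nearer than that carbon's hydrogen to the carbon beyond the oxygen; the pseudo-equatorial arrangement was not computed, so this barrier is that of the pseudo-axial arrangement alone and is not shown to be the reaction's lowest.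

Now I read the bonds. C2-C8 forms. O9-C4 breaks. C5-O9 rises to a double bond. C2-C5 drops to a single bond. C4-C7 rises to a double bond. C7-C8 drops from a triple to a double bond. C4, C7 and C8 end up as the allene, and C5 ends up as the aldehyde carbon. The reacting atoms form a ring of six atoms at the transition state.

What can be said from the structures alone? The forecaster expected one pericyclic passage with no intermediate. The forecaster reasoned that the oxazolyl ring should delocalize any developing positive or radical character at C4. It concluded that O9-C4 would break ahead of C2-C8. The forecaster thought that bonding to the sp carbon C8 would be somewhat costly, and it expected C2-C8 to lag. The forecaster judged the step to be strongly downhill, so the transition state should not be late. It pictured that state roughly midway along the path. It expected the oxazolyl ring to trim the barrier a little.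

Now I turn to the calculation. The level is B3LYP-D3(BJ)/def2-SVP in the gas phase and the energies are given in electronic energy, unless something else is named; a barrier is counted from the minimum at the reactant end of the path. The bond orders are of Wiberg's kind, in the IAO basis.

I follow O9-C4 and C2-C8 up the path. At 27% of the stretch of the path in which the bonds change the electronic energy at B3LYP-D3(BJ)/def2-SVP in the gas phase is 21.1 kcal/mol above the minimum at the reactant end of the path, with C2-C8 at 2.56 Å (bond order 0.13), O9-C4 at 1.83 Å (0.53).

Where does the transition state lie? The transition state comes at 36% of the stretch of the path in which the bonds change. The blind forecast that the transition state would be central does not hold: the two forming and breaking bonds have made 39% of their change in bond order at the transition state, on average: by that measure (under 40% early, over 60% late) it is early; where it lies on the way, in per cent of the stretch, is another measure.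

Next I want the height. How high is that saddle point? The calculation gives a barrier in electronic energy above the minimum at the reactant end of the path at ωB97M-V/def2-TZVP//B3LYP-D3(BJ)/def2-SVP in the gas phase that comes to 29.8 kcal/mol. The path itself carries a barrier in electronic energy above the minimum at the reactant end of the path at B3LYP-D3(BJ)/def2-SVP in the gas phase that comes to 22.0 kcal/mol. The blind forecast of 29.0 kcal/mol for the barrier in electronic energy above the minimum at the reactant end of the path at B3LYP-D3(BJ)/def2-SVP in the gas phase was 7.0 kcal/mol too high.

I take the sequence next. Do O9-C4 and C2-C8 change together or one after the other? O9-C4 reaches half of its change at 32% of the stretch of the path in which the bonds change, and C2-C8 reaches half of its change at 59% of that stretch. The blind forecast that O9-C4 would change before C2-C8 along the path holds: along the path C2-C8 lags behind O9-C4.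

How many stages does the path have? The forecast that the path would run in one stage holds: the path has a single stage.

I return to the same two bonds, C2-C8 and O9-C4. At 100% of the stretch of the path in which the bonds change the electronic energy at B3LYP-D3(BJ)/def2-SVP in the gas phase is 12.6 kcal/mol below the minimum at the reactant end of the path, with C2-C8 at 1.60 Å (bond order 0.91), O9-C4 at 2.44 Å (0.03). The point at 100% of that stretch is not the path's end: its energy stands 14.6 kcal/mol above the minimum at the product end of the path. The step has a reaction energy in electronic energy between the minima at the two ends of the path at B3LYP-D3(BJ)/def2-SVP in the gas phase that comes to -27.2 kcal/mol.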